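A: What does this step do to its atoms, how far apart do its two reaction energies lie, and in which direction?

B: Read the groups off the structures as drawn: `C[c:2]1[n:3][n:11][cH:5][n:6][n:7]1.CC(=O)[C:10]#[CH:9]>>CC(=O)[C:10]1=[CH:9][C@@:2]2(C)[N:3]=[N:11][C@@H:5]1[N:6]=[N:7]2`. The step drawn here, read from left to right, is a Diels-Alder reaction of an azine with an alkyne.

The left side holds two molecules. The azine is a tetrazine, a six-membered ring of two carbons and four nitrogens, with a methyl group on C2 and a hydrogen on C5. C2 and C5 lie opposite each other in the ring. The alkyne is a terminal one: C9 carries a hydrogen and C10 carries an acetyl group. The right side holds one bicyclic molecule. Two bonds form: C2-C9 joins the methyl-bearing ring carbon to the hydrogen-bearing alkyne carbon, and C5-C10 joins the hydrogen-bearing ring carbon to the acetyl-bearing alkyne carbon. C9-C10, drawn triple on the left, is drawn double on the right. In the nitrogen-containing ring, C2-N3, C2-N7, N6-C5 and N11-C5 each drop to a single bond, and N3-N11 and N7-N6 each rise to a double bond. C2 and C5 are now bridgeheads, linked by three bridges of two atoms each: a carbon bridge through C9-C10 and two nitrogen bridges, N3-N11 and N7-N6. Both bridgeheads are drawn as stereocentres.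

Both reaction energies are differences between the separate, relaxed molecules of the two sides, product side less reactant side; in this class two molecules become one; energies, geometries and harmonic frequencies alike come from B3LYP-D3(BJ)/def2-SVP, gas phase; 298.15 K, every species an ideal gas at 1 atm; the entropy term means minus the temperature times the entropy of the product side less that of the reactant side, so lost entropy shows as a plus. The correction of this step is +18.3 kcal/mol: its reaction energy is -46.3 kcal/mol in electronic energy and -28.0 kcal/mol in free energy. The entropy term alone comes to +16.0 kcal/mol: the product is one molecule where two moved and turned freely, and that motion is now vibration; the remaining +2.3 kcal/mol of the correction comes from zero-point energy and thermal enthalpy. Class aside, over 30,148 computed steps in which two molecules become one, none larger than 28 non-hydrogen atoms, the median of the corrections is +18.1 kcal/mol and four in five fall between +16.0 kcal/mol and +19.8 kcal/mol; without a class to go by, the rule by the count of molecules gives the estimate: the electronic reaction energy plus 18.1 kcal/mol, with a margin of 2.1 kcal/mol. The margin is too narrow for some kinds of joining, though, whose correction is only about 15 kcal/mol. In this class by itself 182 steps are counted: a median correction of +17.7 kcal/mol, with four in five from +15.7 kcal/mol to +19.3 kcal/mol; this step's own correction lies inside that range. The class's rule gives a further step's reaction energy in free energy as its electronic reaction energy plus 17.7 kcal/mol, and its margin is 2.0 kcal/mol, that range's farthest reach from its median, which covers at least four in five of the counted steps; it is the correction's spread that the margin measures: how accurate the reaction energy is at this level is another matter. This step by the count of molecules: -28.2 kcal/mol, against -28.0 kcal/mol from the calculation, a gap of 0.2 kcal/mol, inside the count's margin of 2.1 kcal/mol. With the class's median instead, -46.3 kcal/mol plus 17.7 kcal/mol makes -28.6 kcal/mol, 0.6 kcal/mol away from the computed -28.0 kcal/mol, inside the class's margin of 2.0 kcal/mol; the nearer estimate is the one by the count of molecules.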